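`C[N+:2](=[CH2:8])[N-:6]C(=O)C(F)(F)F.COC(=O)O[CH:4]=[CH2:7]`

A methyl group sits on N2, and N2 carries the formal positive charge; its double bond runs to the methylene end C8. Next to N2 stands N6, which carries the formal negative charge and a trifluoroacetyl group. On the alkene, C4 bears the oxygen of the methoxycarbonyloxy group, and C7 is a methylene end. The reaction as drawn is `C[N+:2](=[CH2:8])[N-:6]C(=O)C(F)(F)F.COC(=O)O[CH:4]=[CH2:7]>>COC(=O)O[C@H:4]1[CH2:8][N:2](C)[N:6](C(=O)C(F)(F)F)[CH2:7]1`. The step drawn here, read from left to right, is a 1,3-dipolar cycloaddition of an azomethine imine to an alkene. Two bonds form, C8-C4 and N6-C7. C8-N2 drops to a single bond, and C4-C7 drops to a single bond. Each alkene carbon gains one new bond: C4 to C8, and C7 to N6. The drawn product holds a five-membered ring. Its atoms run C4, C8, N2, N6, C7 and back to C4. In that ring N2 has three single bonds, to its methyl group, C8 and N6, and N6 has three single bonds, to N2, C7 and the carbonyl carbon of the trifluoroacetyl group; neither nitrogen carries a formal charge there. C4 is drawn as a stereocentre, with its hydrogen, its oxygen, C8 and C7 around it. The transition state on this path has the exo shape, with methoxycarbonyloxy as the reference group.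

The structures fix which atoms meet. The rest has to come from the calculation. What follows is electronic energy at B3LYP-D3(BJ)/def2-SVP in the gas phase, with each barrier counted from the complex of the two partners, wherever nothing else is named. Throughout, the bond orders are of Wiberg's kind, in the IAO basis and the charges are IAO charges.

Where on the path does the transition state lie? 47% of the stretch of the path in which the bonds change lies before the transition state. The bonds to look at there are C8-C4 and N6-C7: once 47% of the stretch of the path in which the bonds change lies behind, the electronic energy at B3LYP-D3(BJ)/def2-SVP in the gas phase has come to 18.1 kcal/mol above the complex of the two partners; C8-C4 measures 2.09 Å (bond order 0.44), N6-C7 measures 2.29 Å (0.29). How high is the barrier? The climb comes out as a barrier of 18.1 kcal/mol at B3LYP-D3(BJ)/def2-SVP in the gas phase, in electronic energy, above the complex of the two partners, beside a barrier of 20.1 kcal/mol at ωB97M-V/def2-TZVP//B3LYP-D3(BJ)/def2-SVP in the gas phase, in electronic energy, above the complex of the two partners. How far have the two forming bonds come at the transition state? At the transition state the two forming bonds stand, on average, at 38% of their change in bond order; under 40% counts as early and over 60% as late, so it is early; the per cent of the stretch measures something else, the place on the way. The path has a single stage. How do C8-C4 and N6-C7 stand toward the close of the stretch? Once 99% of the stretch of the path in which the bonds change lies behind, the electronic energy at B3LYP-D3(BJ)/def2-SVP in the gas phase has come to 14.2 kcal/mol below the complex of the two partners; C8-C4 measures 1.57 Å (bond order 0.95), N6-C7 measures 1.64 Å (0.87). The point at 99% of that stretch is not the path's end: its energy stands 15.6 kcal/mol above the minimum at the product end of the path. For the step, the calculation gives a reaction energy of -29.8 kcal/mol at B3LYP-D3(BJ)/def2-SVP in the gas phase, in electronic energy, between the minima at the two ends of the path.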